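A: Both sides of this step keep the quinoline ring, the amide, both mesityl rings and the saturated ring of the carbene.

B: Here is the step: `[Au+:6]<-1(<-[C:2]2N(CCN2c2c(cc(C)cc2C)C)c2c(C)cc(C)cc2C)<-[C:4](C)#[C:3]1c1c(c(ccc1)NC(c1cc2c(cc1)nccc2)=[O:1])[NH2:7]>>[Au:6]([C:3]1c2cccc(NC(=[O:1])c3cc4cccnc4cc3)c2[NH2+:7][C:4]=1C)<-[C:2]1N(c2c(C)cc(cc2C)C)CCN1c1c(C)cc(C)cc1C`.

A: What sits on the metal?

B: At the start Au6 holds a dimesityl imidazolidinylidene carbene. Au6 also holds the alkyne C3-C4 side-on, with a methyl group on C4 and, on C3, an aryl ring that bears the amino nitrogen N7 at the adjacent position. The complex bears one positive charge in all, and the counterion was left out.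

A: And the change?

B: The step is the attack of an ortho heteroatom on an aryl alkyne bound to gold. By the drawing, C4-N7 forms, and Au6-C4 breaks. The end form carries a new five-membered ring through C3, C4, N7 and two aryl carbons, with Au6 on C3 alone and two hydrogens, H7 among them, on N7. Both geometries and energies come from a neural network potential named OrbMol v2.

A: What did the forecast make of this?

B: The forecaster was given the structures, the type of step, the method and a remark on the start, but no number. The forecaster took the saturated carbene as a strong donor, its mesityl flanks shielding gold without reaching the alkyne, and counted on it to support the vinyl gold forming opposite C3. The forecaster judged that the carbene also made the cationic gold a somewhat softer acceptor. The forecaster pictured a fairly symmetric side-on alkyne, with C4, bearing the methyl group, carrying the greater positive character and the aryl group on C3 keeping gold there. It judged N7 a good aniline nucleophile, yet it reasoned that the five-membered endo closure forced a strained approach and gave up the lone pair's conjugation with the ring, and it expected a moderate barrier. It reasoned that the ammonium-like N7 of the product had no lone pair left to share, which cost much of the gain from the new bond, but that a sigma carbon-gold bond replaced the weaker side-on hold and that O1 of the neighbouring amide could steady the acidic H7, and it expected the step to run modestly downhill. From a mildly exothermic step the forecaster expected a saddle central to slightly early, with gold sliding toward C3 as Au6-C4 stretched.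

A: And the energies?

B: OrbMol v2 was fitted to ωB97M-V/def2-TZVPD; a small network trained at that level on similar steps corrected the electronic energies. Zero-point energy is left out of the electronic energies. The scale is gas-phase electronic energy, from the starting form. The step crosses an 11.6 kcal/mol barrier. The barrier is that of one starting conformer. The step ends 14.7 kcal/mol below its start, with an activation barrier of 26.3 kcal/mol for the way back. The remaining steps of the cycle were not calculated.

A: How far along is the new bond?

B: C4-N7 runs from 2.34 Å in the transition state to 1.50 Å in the second minimum. In the first minimum Au6-C4 is 2.24 Å, at the saddle point 2.62 Å, in the second minimum 3.06 Å.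

A: Does gold follow onto C3?

B: Au6-C3 goes from 2.24 Å through 2.08 Å at the transition state to 2.04 Å. At the saddle point the angle Au6-C3-C4 comes to 100°; it is 74° in the first minimum and 129° in the second minimum. At the saddle point C3-C4 stands at 1.25 Å; it is 1.23 Å in the first minimum and 1.34 Å in the second minimum.

A: What does the carbene do meanwhile?

B: Au6-C2 is 2.03 Å in the first minimum, 2.03 Å at the saddle and 2.04 Å in the second minimum, and the angle C2-Au6-C3 is 177° in the transition state and 176° in the second minimum.

A: And the amide oxygen O1?

B: In the first minimum the contact H7···O1 is 1.9 Å, at the transition state 1.9 Å, in the second minimum 1.8 Å.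

A: How did the forecast fare on the energies?

B: On the barrier the forecaster said 13.0 kcal/mol, which is 1.4 kcal/mol too high. For end minus start the forecast came to -6.0 kcal/mol, 8.7 kcal/mol too high.

A: And on the saddle point?

B: The forecast of 2.00 Å for C4-N7 in the transition state ended up 0.34 Å too short. The guess of 2.70 Å for Au6-C4 at the saddle lay 0.08 Å too long.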